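`[F:9][C:1][F:3].CC(=O)C(C)(C)[C:5]#[CH:8]`

Two bonds have to be made, C1-C8 and C1-C5, and none has to be broken, in the reaction `[F:9][C:1][F:3].CC(=O)C(C)(C)[C:5]#[CH:8]>>CC(=O)C(C)(C)[C:5]1=[CH:8][C@@:1]1([F:9])[F:3]`.

The step drawn here, read from left to right, is an addition of a singlet carbene to an alkyne (a cyclopropene forms).

One reactant is difluorocarbene, whose single carbon, C1, bears F9 and F3 and nothing else. The other is a terminal alkyne that also carries a ketone, with its triple bond between C5 and C8. C8 is the alkyne end and bears one hydrogen. C5 is bonded to a quaternary carbon that bears two methyl groups and an acetyl group, which places the carbonyl carbon two bonds from C5.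

Both new bonds end at C1, and the product holds a three-membered ring of C1, C5 and C8. C8-C5, drawn triple in the alkyne, is drawn double in that ring. C1 is now a saturated ring carbon bearing F9 and F3, C8 is an alkene ring carbon bearing hydrogen, and C5 is an alkene ring carbon bearing the quaternary carbon.

Gas phase, electronic energies, barriers from the separated molecules; the geometries come from B3LYP-D3(BJ)/def2-SVP. The barrier of this step: 9.3 kcal/mol at M06-2X/def2-TZVP; 11.3 kcal/mol at ωB97M-V/def2-TZVP; the move, +2.0 kcal/mol. That move has a median of +1.6 kcal/mol in its class (82 steps computed alike) and runs from +1.0 kcal/mol to +1.9 kcal/mol in eight of ten: this step lies over the upper end of that span. For a next step computed alike expect the barrier at ωB97M-V/def2-TZVP within 0.6 kcal/mol of its barrier at M06-2X/def2-TZVP plus the class's median: it held in eight of ten or more of these steps. With nothing added this step's barrier at M06-2X/def2-TZVP lies 2.0 kcal/mol from the one at ωB97M-V/def2-TZVP; the class's median brings it to 10.9 kcal/mol, which is 0.4 kcal/mol off: within the allowance; the allowance is the longer of the span's two sides from the median, so a step beyond the end nearer the median can still lie within the allowance. This step is one of the 82 steps counted.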